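`[O-][N+](c1cccc2c1[nH]n[c:8]2[O-:9])=O.c1c(ccc([CH2:1][Br:3])c1)F`

The bonds at stake are O9-C1 and C1-Br3, as labelled in the reaction: `[O-][N+](c1cccc2c1[nH]n[c:8]2[O-:9])=O.c1c(ccc([CH2:1][Br:3])c1)F>>Fc1ccc(cc1)[CH2:1][O:9][c:8]1c2c(c([N+](=O)[O-])ccc2)[nH]n1.[Br-:3]`. O9-C1 forms and C1-Br3 breaks, and bromine departs as the bromide anion. The drawing shows a halide displacement at carbon by an aryloxide.

The structures show what surrounds the reacting atoms. O9 carries the formal negative charge of the substrate and is bonded to C8, a member of a five-membered ring that also holds two nitrogens, one of them bearing a hydrogen. That ring is fused to a six-membered ring carrying the nitro group. C1 is a methylene carbon bonded to Br3 and to a benzene ring with fluorine in the para position. Several questions are open. How far do O9 and Br3 stand from C1 at the transition state, and what angle do the three atoms make? What bond orders do the reacting bonds carry? Which partner gives up charge? How high is the barrier?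

The two drawn sides supply reference values: a C1-Br3 distance of 1.98 Å at the path's start and an O9-C1 distance of 1.45 Å at the product end of the path. What are the two distances at the transition state? The optimised structure has O9-C1 at 2.05 Å and C1-Br3 at 2.48 Å at the saddle point. The calculation puts O9-C1-Br3 at 166° at the transition state.

In what follows, Wiberg bond orders and charges were taken from GFN2-xTB. The two reacting bonds carry a bond order of 0.28 for O9-C1 at the transition state and a bond order of 0.49 for C1-Br3. The other bond at the oxygen, C8-O9, has a bond order of 1.34 for C8-O9.

Which partner gives electrons? The substrate has given up charge at the transition state, and the fluorobenzyl bromide has taken up charge at the saddle point.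

The remaining question concerns the height of the step. The source of the energies and coordinates is OrbMol v2, which is a neural network potential. Here, numbers mean gas-phase free energy (low modes after Grimme, 298 K, 1 atm), counted from the two partners' complex, where nothing else is named. For this displacement the calculation gives a 13.7 kcal/mol barrier. One starting conformer underlies the barrier. The potential approximates ωB97M-V/def2-TZVPD.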